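`[BH3-:6][NH3+:9].C[C:4](C)=[N:8]c1cccc(F)c1`

Two methyl groups sit on the imine carbon C4 and a fluorophenyl ring sits on the imine nitrogen N8 in the step `[BH3-:6][NH3+:9].C[C:4](C)=[N:8]c1cccc(F)c1>>[BH2:6][NH2:9].C[CH:4](C)[NH:8]c1cccc(F)c1`. As drawn, from left to right, this step is a transfer of two hydrogens from an amine borane to an imine.

The amine borane `[BH3-:6][NH3+:9]` consists of B6 and N9 joined by one bond, with three hydrogens on each of these two atoms. As drawn, B6 carries a formal negative charge and N9 a formal positive charge, and the molecule as a whole is neutral. Of the three hydrogens on N9, H9 is the one that changes partner; of the three on B6, H6 is the one that changes partner.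

The imine `C[C:4](C)=[N:8]c1cccc(F)c1` has a double bond between C4 and N8. C4 bears its two methyl groups and no hydrogen; N8 bears the fluorophenyl ring and no hydrogen. That ring has six carbons, and its fluorine stands meta to the ring carbon attached to N8. The methyl groups, the ring and the fluorine keep all their bonds in the drawing.

Two bonds form and two break. H9-N9 breaks and H9-N8 forms, which takes H9 from one nitrogen to the other. B6-H6 breaks and H6-C4 forms, which takes H6 from boron to carbon. The two atoms that receive hydrogen are the two ends of the imine double bond, and the two atoms that give it up are bonded to each other. C4-N8 drops to a single bond. The imine has become `C[CH:4](C)[NH:8]c1cccc(F)c1`, with a new hydrogen on C4 and a new hydrogen on N8, and the amine borane has become `[BH2:6][NH2:9]`, in which B6 and N9 each bear two hydrogens and both atoms are drawn as neutral.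

Barriers from the separated molecules, in electronic energy, in the gas phase, on geometries optimised at B3LYP-D3(BJ)/def2-SVP. The barrier of this step: 13.3 kcal/mol at B3LYP/def2-SVP; 5.3 kcal/mol at B3LYP-D3(BJ)/def2-SVP; the move, -8.0 kcal/mol. Eight of ten of the 52 steps of its class computed alike show a move between -8.0 kcal/mol and -6.5 kcal/mol, with a median of -7.4 kcal/mol: this step lies at the lower edge of that span. Add the class's median to a barrier at B3LYP/def2-SVP: in eight of ten or more of these steps the sum lay within 0.9 kcal/mol of the barrier at B3LYP-D3(BJ)/def2-SVP; on a next step of the class allow for as much. For this step too the sum came within the allowance: 5.9 kcal/mol, 0.6 kcal/mol from its barrier at B3LYP-D3(BJ)/def2-SVP; without the median added the miss is 8.0 kcal/mol; this step is itself among the 52 steps counted. This step's barrier is better taken from ωB97M-V/def2-TZVP, which on the same geometries gives 12.6 kcal/mol.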